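Which bonds have to be made and broken when these two molecules react in `[CH2:5]=[CH:9][CH:6]=[CH2:2].C1CC1[C:1](C1CC1)=[S:4]>>C1CC1[C:1]1(C2CC2)[CH2:5][CH:9]=[CH:6][CH2:2][S:4]1`, and what barrier comes with the step?

The step drawn here, read from left to right, is a hetero-Diels-Alder reaction of a diene with a thiocarbonyl compound.

Start with the bonds, named by their labels. Two bonds have to be made: C5-C1 and C2-S4. None has to be broken outright. Three double bonds each drop to a single bond: C1-S4, C5-C9 and C6-C2. C9-C6 rises to a double bond.

Now the two molecules. The diene `[CH2:5]=[CH:9][CH:6]=[CH2:2]` is an open chain of four carbons, running C5, C9, C6, C2, with a methylene end at C5 and another at C2. The thiocarbonyl compound `[S:4]=[C:1](C1CC1)C1CC1` has its double bond between C1 and S4, and C1 carries two cyclopropyl groups.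

What is new in the product `[CH:6]1=[CH:9][CH2:5][C:1](C2CC2)(C2CC2)[S:4][CH2:2]1` is a six-membered ring of S4, C1, C5, C9, C6 and C2, whose one double bond is C9-C6. C1 now bears S4, C5 and both cyclopropyl groups, and S4 bears C1 and C2.

B3LYP-D3(BJ)/def2-SVP, gas phase, for energies, geometries and harmonic frequencies alike; in this class two molecules meet at the saddle point, and both barriers count from the separated molecules.

The energy that vibrations keep at absolute zero, the zero-point energy, differs between starting point and saddle point: that difference is added to the electronic barrier.

This step's barrier goes from 10.6 kcal/mol in electronic energy to 12.2 kcal/mol with zero-point energy: by +1.6 kcal/mol.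

The median of the corrections over 148 counted steps of this class is +1.4 kcal/mol; between +0.9 kcal/mol and +1.8 kcal/mol lie four of five; the step told here lies inside that range.

An estimate for a further step of the class: its electronic barrier and 1.4 kcal/mol on top, give or take 0.5 kcal/mol; at least four counted steps in five bear that out.

Here: 10.6 kcal/mol plus 1.4 kcal/mol makes 12.0 kcal/mol, against 12.2 kcal/mol computed: 0.2 kcal/mol apart, inside the margin.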